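At the reactant end of the path two separate molecules lie side by side as a complex, and every bond is still as drawn. One molecule is `C[C:3]#[N+:9][O-:2]`, a chain of three reacting atoms in which C3 carries a methyl group and a triple bond to N9, while N9 bears a formal positive charge and its neighbour O2 a formal negative charge. The other is `O=C/[CH:4]=[CH:8]/C(F)(F)F`, an alkene whose carbon C4 carries the aldehyde group and whose carbon C8 carries the trifluoromethyl group, the two groups standing trans across the double bond. The product is `C[C:3]1=[N:9][O:2][C@H:8](C(F)(F)F)[C@H:4]1C=O`, a ring of five atoms that holds C3, N9, O2, C8 and C4. Reading the drawings against each other gives the list of changes. C3-C4 forms and O2-C8 forms, so each end of the three-atom chain is joined to one alkene carbon. C3-N9 drops to a double bond, and C4-C8 drops to a single bond. The formal charges on N9 and O2 are gone in the product. At the transition state the reacting atoms form a ring of five atoms, and the aldehyde carbonyl group is s-trans to the reacting C4-C8 double bond.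

Several things are open. Does the path run through one event or through several? Where on the path does the energy reach its top, and how high is that top? How far apart are the atoms of each new bond there, and has one of the new bonds come further than the other?

Two conventions are needed for the walk along the path. For the energies, unless something else is named, an energy here is an electronic energy at B3LYP-D3(BJ)/def2-SVP in the gas phase, and a barrier is counted from the complex of the two partners. For the bonds, bond orders are Wiberg bond orders in the IAO basis. On the number of events the calculation is plain: the path runs in one stage.

The place to look at next is the top of the profile, with attention on the two gaps that have to close, the one between C3 and C4 and the one between O2 and C8. The optimised path shows that at 40% of the stretch of the path in which the bonds change the electronic energy at B3LYP-D3(BJ)/def2-SVP in the gas phase is 11.8 kcal/mol above the complex of the two partners, with C3-C4 at 2.21 Å (bond order 0.28), O2-C8 at 2.14 Å (0.30). This is the saddle point itself: the transition state comes at 40% of the stretch of the path in which the bonds change. As for its character, judged by how far the bond changes have come, the transition state is early. On the question of the two new bonds, O2-C8 and C3-C4 are about equally far along at the transition state. The height of this point is a barrier of 11.8 kcal/mol in electronic energy above the complex of the two partners at B3LYP-D3(BJ)/def2-SVP in the gas phase. A single-point energy on the same geometry gives a barrier of 13.4 kcal/mol in electronic energy above the complex of the two partners at ωB97M-V/def2-TZVP//B3LYP-D3(BJ)/def2-SVP in the gas phase.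

Beyond the top, the same two contacts remain the thing to watch. What are their lengths and bond orders close to the product end, and where does the energy stand relative to the complex? Close to the end of the stretch, at 97% of the stretch of the path in which the bonds change the electronic energy at B3LYP-D3(BJ)/def2-SVP in the gas phase is 22.7 kcal/mol below the complex of the two partners, with C3-C4 at 1.59 Å (bond order 0.91), O2-C8 at 1.58 Å (0.86).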